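Student: Which atoms of these two molecules join, and what stands on each of them in the product?

Tutor: Start from the drawing, `Fc1cccc([C:2]#[N+:9][O-:6])c1.CCO[C:5]#[CH:4]>>CCO[c:5]1[c:2](-c2cccc(F)c2)[n:9][o:6][cH:4]1`, and read off what stands at each reacting atom.

As drawn, from left to right, this step is a 1,3-dipolar cycloaddition of a nitrile oxide to an alkyne.

On the left, one molecule is the nitrile oxide, built around a chain of three atoms: C2, N9 and O6. C2 is triply bonded to N9 and carries a fluorophenyl ring, with the fluorine meta to the ring carbon attached to C2. N9 bears the formal positive charge, and O6, at the end of the chain, bears the formal negative charge. The other molecule is ethoxyacetylene. Its triple bond joins C5, which carries the ethoxy group through that group's oxygen, to C4, which carries one hydrogen. On the right stands a single molecule, a substituted isoxazole, whose ring of five atoms runs C5, C2, N9, O6, C4 and closes back to C5. Two bonds are new on this side. C2-C5 forms between the nitrile oxide carbon and the alkyne carbon bearing the ethoxy group. O6-C4 forms between the terminal oxygen of the nitrile oxide and the alkyne carbon bearing the hydrogen. The drawing has no bond that breaks outright. Both triple bonds of the left side are gone, and so are the formal charges of the nitrile oxide.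

Electronic energies in the gas phase are used throughout; one set of geometries, optimised at B3LYP-D3(BJ)/def2-SVP, serves both levels; a reaction energy is the difference between the separate, relaxed molecules of the two sides. This step's reaction energy reads -79.0 kcal/mol at B3LYP/def2-SVP and -85.0 kcal/mol at B3LYP-D3(BJ)/def2-SVP; the shift is -6.0 kcal/mol. In this class, with 231 steps counted, the median shift is -7.0 kcal/mol, with eight of ten between -8.5 kcal/mol and -5.4 kcal/mol; this step is among those counted and lies inside that span. On a further step of the class, the reaction energy at B3LYP-D3(BJ)/def2-SVP is estimated as the one at B3LYP/def2-SVP less 7.0 kcal/mol, give or take 1.6 kcal/mol (how far that span reaches from its median); it is the shift's spread that the margin measures: how near either level comes to the true value is another matter. This step by the rule: -79.0 kcal/mol less 7.0 kcal/mol comes to -86.0 kcal/mol, where B3LYP-D3(BJ)/def2-SVP gives -85.0 kcal/mol; the difference, 1.0 kcal/mol, is inside the margin.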